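Two bonds are at stake in `C[C:6]([CH3:9])=[CH:7][N-:10][N+:3]#[C:8]c1cccc(Cl)c1>>C[C:6](=[CH2:9])/[CH:7]=[N:10]\[N:3]=[CH:8]\c1cccc(Cl)c1`: H9-C8 forms and H9-C9 breaks. The step drawn here, read from left to right, is a [1,6] shift of hydrogen from a methyl group, cis to the dipole on the far carbon of the vinyl group, to the nitrile carbon of an N-vinyl nitrile imine, giving an azine. This shift is one of two rival steps of this nitrile imine, and this calculation does not show it to beat the other, ring closure to a 4H-pyrazole.

What surrounds the reacting atoms? On the left, C6 bears two methyl groups, one of which holds C9 and H9, and C6 is double-bonded to C7. C7 joins N10, which carries the formal negative charge. N10 joins N3, which carries the formal positive charge, and N3 is triple-bonded to C8, which bears the chlorine-substituted benzene ring. C9 and C8 therefore stand at the two ends of one chain of atoms.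

What else must change in that chain? In the product, C9-C6 rises to a double bond and C7-N10 rises to a double bond, while C6-C7 drops to a single bond. The triple bond N3-C8 becomes a double bond, and the two formal charges are gone. All of this happens in the same step.

How long are the two bonds to hydrogen at the saddle point? The optimised structure has H9-C8 at 1.38 Å and H9-C9 at 1.34 Å at the transition state, along with a single imaginary frequency of 1287i cm-1. For comparison, the ends of the path have H9-C9 measuring 1.11 Å at the reactant end of the path and H9-C8 measuring 1.10 Å at the product end of the path.

Does one of these bonds run ahead of the other? The bond orders are of Wiberg's kind, in the IAO basis and the charges are IAO charges, at B3LYP-D3(BJ)/def2-SVP. The saddle point carries H9-C8 with a bond order of 0.43 at the transition state and H9-C9 with a bond order of 0.50. H9-C8 has made 46% of its change in bond order, and H9-C9 has made 48% of its change in bond order. Put side by side, at the transition state, H9-C9 and H9-C8 are about equally far along.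

Where does this place the saddle point between the two ends? This is a central transition state, and the path runs in one stage.

And the rest of the chain at that point? The calculation has C9-C6 with a bond order of 1.27 at the transition state and C7-N10 with a bond order of 1.32. Beside these stand C6-C7 with a bond order of 1.49 and N3-C8 with a bond order of 1.89.

Does the migrating hydrogen change its charge on the way? H9 carries 0.13 e on H9 at the reactant end of the path and 0.12 e on H9 at the transition state. The carbon that takes it up has 0.03 e on C8 at the reactant end of the path and -0.01 e on C8 at the transition state.

How high is the climb to this structure? Unless the sentence names something else, read every energy as electronic energy at ωB97X-D/def2-TZVP on geometries from B3LYP-D3(BJ)/def2-SVP in the gas phase and every barrier as measured from the reactant at its lowest located minimum. For this shift the calculation gives a barrier of 25.8 kcal/mol in electronic energy above the reactant at its lowest located minimum at ωB97X-D/def2-TZVP//B3LYP-D3(BJ)/def2-SVP in the gas phase.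

Does a polar continuum move that barrier? The barrier, counted from the reactant at its lowest located minimum, moves by 0.3 kcal/mol on the way from the gas phase into the SMD (solvation model based on density) continuum model of acetonitrile, at B3LYP-D3(BJ)/def2-SVP, in electronic energy: the two values count as about the same.

Where does the step end? Carried through to the azine, the step has a reaction energy that comes to -24.3 kcal/mol in electronic energy between the reactant and the product, each at its lowest located minimum at ωB97X-D/def2-TZVP//B3LYP-D3(BJ)/def2-SVP in the gas phase.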